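`c1cncc([C:7]2=[CH:3][C@@H:5]3O[C@H:6]2[CH:1]=[CH:8]3)c1`

Start at C7. It carries a pyridine ring, joined through a ring carbon, and it is double-bonded to C3, which carries one hydrogen. C7 is also bound to the bridgehead C6, and C3 to the bridgehead C5. Both bridgeheads hold the same ring oxygen. Between them runs the second alkene, with C1 on C6 and C8 on C5. Each of C1, C3, C5, C6 and C8 bears one hydrogen, so the pyridine ring is the only substituent on the skeleton.

What happens to these atoms? The step as drawn is `c1cncc([C:7]2=[CH:3][C@@H:5]3O[C@H:6]2[CH:1]=[CH:8]3)c1>>o1[cH:6][cH:1][cH:8][cH:5]1.c1cncc([C:7]#[CH:3])c1`. As drawn, from left to right, this step is a retro-Diels-Alder loss of an alkyne from a 7-oxanorbornadiene to a furan.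

Which bonds change? Two bonds break, C6-C7 and C5-C3. C3-C7 goes from a double bond in the reactant to a triple bond in the alkyne `[CH:3]#[C:7]c1cccnc1`, with the pyridine ring still on C7. C6-C1 and C8-C5 gain double-bond character, and C1-C8 drops to a single bond. The oxygen stays on C5 and C6 inside the furan `c1ccoc1`.

How high is the saddle point between these two ends? A convention comes with any answer: the level is ωB97M-V/def2-TZVP//B3LYP-D3(BJ)/def2-SVP in the gas phase and the energies are given in electronic energy, unless something else is named; a barrier is counted from the reactant at its lowest located minimum. On that count, the loss of the alkyne carries a barrier of 41.9 kcal/mol in electronic energy above the reactant at its lowest located minimum at ωB97M-V/def2-TZVP//B3LYP-D3(BJ)/def2-SVP in the gas phase.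

From where is that height counted? One molecule enters the step, and the count above starts from it. The path also has a minimum at its reactant end, and that is a starting point of its own. The same saddle point, seen from there, carries a barrier of 41.6 kcal/mol in electronic energy above the minimum at the reactant end of the path at ωB97M-V/def2-TZVP//B3LYP-D3(BJ)/def2-SVP in the gas phase.

What becomes of the number when the geometries stay and the level of theory changes? Side by side, the barrier in electronic energy above the reactant at its lowest located minimum in the gas phase, always with the saddle point and the minima on both sides as optimised at B3LYP-D3(BJ)/def2-SVP, comes to 35.0 kcal/mol at B3LYP-D3(BJ)/def2-SVP, 35.7 kcal/mol at B3LYP/6-31G(d), 33.5 kcal/mol at B3LYP-D3(BJ)/def2-TZVP, 40.1 kcal/mol at M06-2X/6-31G(d) and 41.9 kcal/mol at ωB97M-V/def2-TZVP.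

How does each of these stand against the level that produced the geometries? The comparison runs one level at a time. Here, set against B3LYP-D3(BJ)/def2-SVP, B3LYP/6-31G(d)//B3LYP-D3(BJ)/def2-SVP moves the barrier, counted from the reactant at its lowest located minimum, by 0.7 kcal/mol, which counts as about the same, both in electronic energy in the gas phase. Next, set against B3LYP-D3(BJ)/def2-SVP, B3LYP-D3(BJ)/def2-TZVP//B3LYP-D3(BJ)/def2-SVP lowers the barrier, counted from the reactant at its lowest located minimum, by 1.6 kcal/mol, both in electronic energy in the gas phase. Then, set against B3LYP-D3(BJ)/def2-SVP, M06-2X/6-31G(d)//B3LYP-D3(BJ)/def2-SVP raises the barrier, counted from the reactant at its lowest located minimum, by 5.0 kcal/mol, both in electronic energy in the gas phase.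

Does a surrounding medium alter the count? Two solvents come next, each treated with two continuum models. For the first solvent, going from the gas phase to a conductor-like polarizable continuum model of acetonitrile at B3LYP-D3(BJ)/def2-SVP, in electronic energy, moves the barrier, counted from the reactant at its lowest located minimum, by 0.8 kcal/mol, which counts as about the same. With its second model, going from the gas phase to the SMD (solvation model based on density) continuum model of acetonitrile at B3LYP-D3(BJ)/def2-SVP, in electronic energy, raises the barrier, counted from the reactant at its lowest located minimum, by 1.2 kcal/mol. For the other solvent, going from the gas phase to a conductor-like polarizable continuum model of toluene at B3LYP-D3(BJ)/def2-SVP, in electronic energy, moves the barrier, counted from the reactant at its lowest located minimum, by 0.5 kcal/mol, which counts as about the same. With its second model, going from the gas phase to the SMD (solvation model based on density) continuum model of toluene at B3LYP-D3(BJ)/def2-SVP, in electronic energy, moves the barrier, counted from the reactant at its lowest located minimum, by 0.8 kcal/mol, which counts as about the same.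

Where does the step lead? The path ends at the furan and the alkyne. This step carries a 6.4 kcal/mol reaction energy in electronic energy between the minima at the two ends of the path at B3LYP-D3(BJ)/def2-SVP in the gas phase. It also carries a 9.5 kcal/mol reaction energy in electronic energy between the minima at the two ends of the path at ωB97M-V/def2-TZVP//B3LYP-D3(BJ)/def2-SVP in the gas phase.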